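`C[C:2]([O:5][CH2:4][C:9](c1ccccc1)=[CH2:1])=[S:7]`

S7-C1 has to be made and O5-C4 has to be broken in the step `C[C:2]([O:5][CH2:4][C:9](c1ccccc1)=[CH2:1])=[S:7]>>C[C:2](=[O:5])[S:7][CH2:1][C:9](c1ccccc1)=[CH2:4]`. As drawn, from left to right, this step is a [3,3] rearrangement of an O-allylic thiono compound to the S-allylic thiolo compound, drawn as one step. The left-hand molecule is a thioacetate unit carrying a phenylallyl group on oxygen O5, bound through the methylene carbon C4, with sulfur S7 as the doubly bonded terminal atom at C2. The right-hand molecule carries the phenylallyl group on sulfur S7 instead, bound through the other methylene carbon, C1, with O5 as the carbonyl oxygen at C2. The new bond S7-C1 joins sulfur to a carbon that is doubly bonded to C9 on the left-hand side. O5-C4 is gone on the right-hand side. At the heteroatom end, C2-O5 rises to a double bond and S7-C2 drops to a single bond. In the carbon chain, C4-C9 rises to a double bond and C9-C1 drops to a single bond. A methyl group sits on C2 and a phenyl ring on C9, the middle carbon of the allyl unit, while C1 and C4 each bear two hydrogens. At the saddle point the reacting atoms form a ring of six atoms, in a boat shape. Throughout this class one molecule becomes another; a single level serves throughout, B3LYP-D3(BJ)/def2-SVP in the gas phase, for geometries and harmonic frequencies too; a reaction energy here is the product side's energy less the reactant side's, taken between the reactant and the product, each at its lowest located minimum. This step's reaction energy is -12.5 kcal/mol in electronic energy and -13.3 kcal/mol with zero-point energy: a correction of -0.8 kcal/mol. The correction is a change in zero-point energy, the energy that every vibration keeps even at absolute zero: as many molecules leave as entered, and what changes is how stiff the vibrations are. For the 14,077 computed steps of whatever class in which one molecule becomes another, the largest with 26 non-hydrogen atoms, the median correction is 0.0 kcal/mol, four in five from -0.9 kcal/mol to +1.8 kcal/mol; for a step whose class is not counted, that gives: the electronic reaction energy as it stands, margin 1.8 kcal/mol. Among 344 counted steps of this class the median correction is -0.8 kcal/mol; -1.0 kcal/mol to -0.7 kcal/mol holds four in five; the step told here stands inside that range. For a further step of the class: take 0.8 kcal/mol off its electronic reaction energy to obtain the one with zero-point energy; margin 0.2 kcal/mol (how far that range reaches from its median); the margins told here describe the correction's spread, not the reaction energy's accuracy. On this step the coarser rule adds nothing: -12.5 kcal/mol against -13.3 kcal/mol computed, 0.8 kcal/mol apart, inside the coarser rule's margin of 1.8 kcal/mol. The class's rule on this step: -12.5 kcal/mol less 0.8 kcal/mol gives -13.3 kcal/mol, which is the computed value to the tenth; the nearer estimate is the class's.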